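I start with the ring of six reacting atoms at the saddle point, and I read it off the reaction: `COB(OC)/[CH:6]=[CH:1]/[CH:7]=[CH2:2].CC(=O)[C:5]#[CH:8]>>COB(OC)[C@H:6]1[CH:1]=[CH:7][CH2:2][CH:8]=[C:5]1C(C)=O`. I walk round it: C6, C1, C7, C2, C8, C5, and back to C6. Two bonds form: C2-C8 and C6-C5. C7-C1 rises to a double bond. C2-C7 drops to a single bond. C1-C6 drops to a single bond. C8-C5 is triple on the left and double on the right. The boron with its two methoxy groups stays on C6, and the acetyl group stays on C5.

The step drawn here, read from left to right, is a Diels-Alder reaction with an alkyne as the dienophile. Turning an acyl group about its bond to the alkyne carbon can give more than one saddle point, and only one of them is given here, so its barrier is not shown to be the lowest; in a check of twelve reactions of ester and ketone alkynes (b3lyp-d3bj with def2-svp, three starts each, one group turned) two or three were found, the next about as high as the lowest on ten.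

I commit to one set of structures. The saddle point and the minima on both sides were optimised at B3LYP-D3(BJ)/def2-SVP, and every other level I use is a single point on those geometries. Here the level is B3LYP-D3(BJ)/def2-SVP in the gas phase, energies are told in electronic energy and a barrier is measured from the separated molecules, save where something else is named. How high is the barrier at each level? How far does each value stand from the one at the geometry's own level?

I begin at home, with a barrier of 8.8 kcal/mol at B3LYP-D3(BJ)/def2-SVP in the gas phase, in electronic energy, above the separated molecules. Now I change the basis set alone and write down a barrier of 8.0 kcal/mol at B3LYP-D3(BJ)/6-31G(d)//B3LYP-D3(BJ)/def2-SVP in the gas phase, in electronic energy, above the separated molecules. I move to a new pair of levels, and on those geometries the calculation yields a barrier of 15.5 kcal/mol at M06-2X/6-311+G(d,p)//B3LYP-D3(BJ)/def2-SVP in the gas phase, in electronic energy, above the separated molecules. Its partner yields a barrier of 16.8 kcal/mol at M06-2X/def2-TZVP//B3LYP-D3(BJ)/def2-SVP in the gas phase, in electronic energy, above the separated molecules. The last pair opens with a barrier of 8.0 kcal/mol at PBE0-D3(BJ)/def2-SVP//B3LYP-D3(BJ)/def2-SVP in the gas phase, in electronic energy, above the separated molecules. It closes with a barrier of 11.1 kcal/mol at PBE0-D3(BJ)/def2-TZVP//B3LYP-D3(BJ)/def2-SVP in the gas phase, in electronic energy, above the separated molecules.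

Now the reaction energies, level by level in that order. Home carries a -70.3 kcal/mol reaction energy at B3LYP-D3(BJ)/def2-SVP in the gas phase, in electronic energy, between the separate, relaxed molecules of the two sides. The basis-set change brings a -69.4 kcal/mol reaction energy at B3LYP-D3(BJ)/6-31G(d)//B3LYP-D3(BJ)/def2-SVP in the gas phase, in electronic energy, between the separate, relaxed molecules of the two sides. The second pair opens with a -66.1 kcal/mol reaction energy at M06-2X/6-311+G(d,p)//B3LYP-D3(BJ)/def2-SVP in the gas phase, in electronic energy, between the separate, relaxed molecules of the two sides. Its partner carries a -65.0 kcal/mol reaction energy at M06-2X/def2-TZVP//B3LYP-D3(BJ)/def2-SVP in the gas phase, in electronic energy, between the separate, relaxed molecules of the two sides. The last pair opens with a -80.6 kcal/mol reaction energy at PBE0-D3(BJ)/def2-SVP//B3LYP-D3(BJ)/def2-SVP in the gas phase, in electronic energy, between the separate, relaxed molecules of the two sides. It closes with a -72.6 kcal/mol reaction energy at PBE0-D3(BJ)/def2-TZVP//B3LYP-D3(BJ)/def2-SVP in the gas phase, in electronic energy, between the separate, relaxed molecules of the two sides.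

Last, I set each barrier against home. I take the basis-set change at the start: in electronic energy in the gas phase, the change from B3LYP-D3(BJ)/def2-SVP to B3LYP-D3(BJ)/6-31G(d)//B3LYP-D3(BJ)/def2-SVP moves the barrier, counted from the separated molecules, by 0.8 kcal/mol: the two values count as about the same. For the second pair, in electronic energy in the gas phase, the change from B3LYP-D3(BJ)/def2-SVP to M06-2X/6-311+G(d,p)//B3LYP-D3(BJ)/def2-SVP raises the barrier, counted from the separated molecules, by 6.7 kcal/mol. Its partner comes next: in electronic energy in the gas phase, the change from B3LYP-D3(BJ)/def2-SVP to M06-2X/def2-TZVP//B3LYP-D3(BJ)/def2-SVP raises the barrier, counted from the separated molecules, by 8.0 kcal/mol. For the last pair, in electronic energy in the gas phase, the change from B3LYP-D3(BJ)/def2-SVP to PBE0-D3(BJ)/def2-SVP//B3LYP-D3(BJ)/def2-SVP moves the barrier, counted from the separated molecules, by 0.8 kcal/mol: the two values count as about the same. I finish with its partner: in electronic energy in the gas phase, the change from B3LYP-D3(BJ)/def2-SVP to PBE0-D3(BJ)/def2-TZVP//B3LYP-D3(BJ)/def2-SVP raises the barrier, counted from the separated molecules, by 2.3 kcal/mol.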